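Which bonds have to be made and broken in `C[c:1]1[cH:8][cH:4]c(=O)o[cH:5]1.c1csc([C:9]#[CH:3])c1>>C[C:1]1=[CH:8][C@@H:4]2C(=O)O[C@H:5]1[CH:3]=[C:9]2c1cccs1`? Two bonds form, C4-C9 and C5-C3, and none breaks as drawn: every atom of both partners is still there in the product.

Where do these two bonds start? The six-membered ring of `C[c:1]1[cH:8][cH:4]c(=O)o[cH:5]1` holds one oxygen atom and one carbonyl carbon, and these two are bonded to each other. C5 is the ring carbon on the other side of that oxygen, and C4 is the ring carbon on the other side of the carbonyl carbon. Between them lie C8 and C1, and the methyl group stands on C1. So C4, C8, C1 and C5 make a chain of four carbons, with C4 and C5 at its ends. In `[CH:3]#[C:9]c1cccs1`, C9 and C3 share the triple bond. C3 carries a hydrogen, and C9 carries the thiophene ring through the ring carbon next to sulfur.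

Which end of the triple bond goes to which end of the chain? C9, with its thiophene ring, bonds to C4, beside the carbonyl carbon. C3, with its hydrogen, bonds to C5, beside the ring oxygen.

What becomes of the bonds already there? Written with alternating bonds, the ring has double bonds at C4-C8 and C1-C5 and a single bond at C8-C1. C4-C8 drops to a single bond, and so does C1-C5. C8-C1 rises to a double bond, and C9-C3 drops to a double bond.

What is the shape of the result? In `C[C:1]1=[CH:8][C@@H:4]2C(=O)O[C@H:5]1[CH:3]=[C:9]2c1cccs1`, C4 and C5 are bridgeheads, each with one hydrogen. Three bridges of two atoms each join them: C8 and C1, C9 and C3, and the carbonyl carbon with the ring oxygen.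

No structure was relaxed in a solvent: each number there rests on single points at the gas-phase geometries and is set against the gas phase; energies are electronic, at B3LYP-D3(BJ)/def2-SVP, the barrier counted from the complex of the two partners; 0.5 kcal/mol or less counts as about the same.

The calculation finds a barrier of 26.0 kcal/mol in the gas phase for this step.

With the conductor-like model, acetonitrile lowers the barrier by 1.2 kcal/mol; toluene lowers it by 0.5 kcal/mol: the second counts as about the same as in the gas phase.

With SMD, acetonitrile lowers the barrier by 1.8 kcal/mol; toluene lowers it by 1.4 kcal/mol.

The two continuum models part most for toluene: SMD gives a barrier 0.9 kcal/mol lower than the conductor-like model.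

The charges are IAO charges.

The labelled atoms are C4, C8, C1 and C5 of the ring in `C[c:1]1[cH:8][cH:4]c(=O)o[cH:5]1` and C9 and C3 of the triple bond in `[CH:3]#[C:9]c1cccs1`; C4-C9 and C5-C3 form at them, C8-C1 rises to a double bond, C4-C8 and C1-C5 drop to single bonds, and C9-C3 drops to a double bond.

Signs aside, the labelled atoms bear about as much charge at the transition state as at the reactant end of the path.

Take 100 steps computed alike whose labelled atoms bear about as much charge, signs aside, at the transition state: acetonitrile in the conductor-like model lowers the barrier in 46 of them, leaves it about the same in 36 and raises it in 18; this step is among the 46 with the lower barrier; in SMD acetonitrile lowers this step's barrier.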